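In `CC(=O)[C:1]#[N+:9][N-:2]C` an acetyl group sits on C1 and a methyl group on N2, with N9 standing between these two atoms. In `CC(=O)[C:4]#[CH:8]` an acetyl group sits on C4, while C8 bears only a hydrogen. The reaction as drawn is `CC(=O)[C:1]#[N+:9][N-:2]C.CC(=O)[C:4]#[CH:8]>>CC(=O)[c:1]1[n:9][n:2](C)[c:4](C(C)=O)[cH:8]1`. As drawn, from left to right, this step is a 1,3-dipolar cycloaddition of a nitrile imine to an alkyne. Partner A is `C[N-:2][N+:9]#[C:1]C(C)=O`, which bears C1, N2 and N9, and partner B is `[CH:8]#[C:4]C(C)=O`, which bears C4 and C8.

Two bonds form, C1-C8 and N2-C4. The carbon bearing the acetyl group in partner B is thus joined to the nitrogen bearing the methyl group, and the carbon bearing the hydrogen is joined to the acetyl-substituted carbon of partner A. The product as drawn holds a five-membered ring that carries both acetyl groups and the methyl group. The drawing leaves several matters open. How far has each new bond come at the transition state? What has become of the two triple bonds of the reactants? Which partner gives electrons? How high is the barrier?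

The saddle point shows C1-C8 at 2.26 Å and N2-C4 at 2.67 Å at the transition state. The ring of the product closes with C1-C8 measuring 1.41 Å at the product end of the path and N2-C4 measuring 1.38 Å. The bond orders are of Wiberg's kind, in the IAO basis and the charges are IAO charges, at B3LYP-D3(BJ)/def2-SVP. In these terms the saddle point has a C1-C8 bond order of 0.22 at the transition state and an N2-C4 bond order of 0.09. C1-C8 has covered 16% of the way to its product bond order, and N2-C4 has covered 8% of the way to its product bond order. Along the path N2-C4 lags behind C1-C8. On average the two forming bonds stand at 12% of their change in bond order at the transition state, and this is an early transition state. Along the path the bonds change in one stage.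

The triple bonds of the drawing, C1-N9 and C8-C4, appear in the same structure with a C1-N9 bond order of 2.01 at the transition state and a C8-C4 bond order of 2.64.

On the direction of electron flow, partner A has given up 0.08 e of charge at the transition state, and partner B has taken up 0.08 e of charge at the transition state. For the orbital energies of the separate partners, the gap from the HOMO of partner A to the LUMO of partner B at B3LYP-D3(BJ)/def2-SVP, 4.7 eV, is smaller than the gap from the HOMO of partner B to the LUMO of partner A at B3LYP-D3(BJ)/def2-SVP, 5.9 eV.

The remaining questions concern energy. Energies are given in electronic energy at ωB97M-V/def2-TZVP//B3LYP-D3(BJ)/def2-SVP in the gas phase and a barrier is counted from the separated molecules, unless something else is named. The calculation gives a barrier of 1.4 kcal/mol above the separated molecules, in electronic energy at ωB97M-V/def2-TZVP//B3LYP-D3(BJ)/def2-SVP in the gas phase. The same saddle point carries a barrier of 9.0 kcal/mol above the complex of the two partners, in electronic energy at ωB97M-V/def2-TZVP//B3LYP-D3(BJ)/def2-SVP in the gas phase. The step ends with a -121.9 kcal/mol reaction energy between the separate, relaxed molecules of the two sides, in electronic energy at ωB97M-V/def2-TZVP//B3LYP-D3(BJ)/def2-SVP in the gas phase.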